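How high is the barrier of the step `NC(=O)c1c(cc(c2c(c(oc12)C(NC1CCN(CC1)Cc1ncn[c:9]([Cl:7])c1)=O)C)OC)O.[NH:8]1CCCC1>>c1(OC)c2c(C)c(C(=O)NC3CCN(CC3)Cc3c[c:9](ncn3)[NH+:8]3CCCC3)oc2c(C(=O)N)c(O)c1.[Cl-:7]`, and how long are its two changing bonds at the transition state?

The forecaster could see the structures and was told which bonds change: C9-N8 forms and C9-Cl7 breaks. It could see no number of the calculation. The change drawn is an attack by a neutral amine at a chlorine-bearing heteroaryl carbon.

In the substrate, C9 is a carbon of the pyrimidine ring and bears Cl7; in the pyrrolidine, N8 is the ring nitrogen and bears one hydrogen. In the product, N8 carries that hydrogen, a bond to C9 and a formal positive charge, and chloride is a separate anion.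

From these structures the forecaster reasoned that only the ions' own attraction would stabilise this separation of charge. The forecaster expected the two ring nitrogens to activate the ring and to take up negative charge. It thought pyrrolidine a compact and strongly nucleophilic amine. It expected the hydrogen on N8 to lean toward the departing chloride and to lower the cost noticeably. The forecaster judged that weak association of the two partners would offer some compensation. It concluded that these aids would only partly pay for the separation of charge.

The forecaster pictured C9-N8 in the transition structure as largely formed, though longer than a normal single bond to a ring carbon. It reasoned that C9-Cl7 would be clearly stretched there since chloride would have to carry much of the negative charge.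

Behind both energies and geometries stands a neural network potential named OrbMol v2. Numbers mean gas-phase electronic energy, counted from the isolated molecules, where nothing else is named. GFN2-xTB gave charges and Wiberg bond orders.

The calculation gives the step a 5.2 kcal/mol barrier. The blind guess of 27.0 kcal/mol for the barrier lay 21.8 kcal/mol too high. The path was traced from a single initial conformer.

Next comes the charge of the two reactants: the pyrrolidine has given up charge at the saddle point, and the substrate has taken up charge at the saddle point. The two changing bonds appear as C9-N8 with a bond order of 0.49 at the transition state and C9-Cl7 with a bond order of 0.85.

Now the lengths. The forming bond appears as a C9-N8 distance of 1.46 Å at the end of the path and a C9-N8 distance of 1.81 Å at the transition state. The guess of 1.75 Å for C9-N8 lay 0.06 Å too short.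

For the breaking bond the calculation gives a C9-Cl7 distance of 1.73 Å in the path's first minimum and a C9-Cl7 distance of 1.83 Å at the transition state. The guess of 2.30 Å for C9-Cl7 came out 0.47 Å too long. The potential was fitted to ωB97M-V in def2-TZVPD. To match DFT on similar steps, the energy of the saddle point was lowered by three tenths of a kcal/mol.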